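Notes to self on the step `N[C:8](O)([OH:4])[C@H:1]1C[O:2]1>>N[C@@:8]1(O)[O:2]C[C@@H:1]1[OH:4]`. On seeing the structures, the forecaster thought of two oxygens trading places across one carbon-carbon link.

What the drawing shows: in `N[C:8](O)([OH:4])[C@H:1]1C[O:2]1`, C8 carries an amino group and two hydroxyl groups, one of them O4, and C8 is bonded to C1. C1 is a member of the three-membered ring that holds O2. In `N[C@@:8]1(O)[O:2]C[C@@H:1]1[OH:4]`, O2 sits between C8 and the methylene carbon in a four-membered ring, and O4 stands on C1 as a hydroxyl group. The bonds C8-O2 and C1-O4 form; the bonds C8-O4 and C1-O2 break. O4 has its hydrogen on both sides of the arrow. The reacting atoms C8, O4, C1 and O2 make up a ring of four atoms at the transition state.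

Now the forecaster's chain of thought, kept short. The forecaster pictured O4 attacking C1 while O2 left C1 and closed onto C8. It reasoned that no proton relay could help either bond change, since O4 keeps its hydrogen throughout. The forecaster argued that nitrogen and the remaining oxygen on C8 would support positive character there as O4 departs. It thought the opening of the small ring at C1 should be relatively easy once O4 comes near. Even so, the forecaster judged that an unassisted exchange of two carbon-oxygen bonds through a tight arrangement of four centres should be costly. The forecaster assumed that what the small ring gives back would go into building the next ring, so it expected a roughly thermoneutral step. From that it inferred a transition state that would be neither close to the start nor close to the end. For the lengths, the forecaster expected C1-O4 to be long yet engaged. It expected C8-O4 to be stretched to a like extent but to stay the shorter of the two, since in the forecaster's view the substituents on C8 would let the departing oxygen linger.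

Over to the calculation, geometry first. The optimised saddle point has C1-O4 measuring 1.80 Å at the transition state, against C1-O4 measuring 1.39 Å at the product end of the path. For this forming bond, the blind forecast of 2.05 Å for C1-O4 at the transition state is 0.25 Å longer than the calculated value. The bond from C8 to the same oxygen starts with C8-O4 measuring 1.41 Å at the reactant end of the path, and the saddle point shows C8-O4 measuring 1.99 Å at the transition state. The forecast of 1.90 Å for C8-O4 is 0.09 Å shorter than the calculated value and counts as a hit. Side by side, C8-O4 at the transition state, 1.99 Å, is longer than C1-O4, 1.80 Å. The forecaster's guess that C8-O4 would stay the shorter bond does not hold. The other pair of bonds completes the ring of four: the structure has C1-O2 measuring 1.94 Å at the transition state and C8-O2 measuring 2.51 Å.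

Lengths alone do not tell me how far each bond has come, so I go to bond orders. A word on definitions: by bond order is meant the Wiberg bond order in the IAO basis, by charge the IAO charge, at B3LYP-D3(BJ)/def2-SVP. For the breaking bonds, C8-O4 has made 72% of its change in bond order at the transition state, and C1-O2 has made 62% of its change in bond order. For the forming bonds, C1-O4 has made 45% of its change in bond order, while C8-O2 has made 4% of its change in bond order. On the sequence of the ring closure, along the path C8-O2 lags behind C1-O4. As a single measure the calculation gives a synchronicity of 0.69 at the transition state, and on average the four forming and breaking bonds stand at 45% of their change in bond order at the transition state. Where the saddle point sits on the way from reactant to product: the blind forecast that the transition state would be central holds: this is a central transition state.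

Charges, reactant beside saddle point, for the oxygen that leaves C1: I find -0.40 e on O2 at the reactant end of the path and -0.64 e on O2 at the transition state. For the carbon it is heading to, the values are 0.49 e on C8 at the reactant end of the path and 0.49 e on C8 at the transition state.

Energies come at the end. Convention for these notes: what follows is electronic energy at ωB97M-V/def2-TZVP on geometries from B3LYP-D3(BJ)/def2-SVP in the gas phase wherever nothing else is named, with each barrier counted from the minimum at the reactant end of the path. Between the two minima the step comes with a reaction energy of -5.1 kcal/mol in electronic energy between the minima at the two ends of the path at ωB97M-V/def2-TZVP//B3LYP-D3(BJ)/def2-SVP in the gas phase. At this level, that is further downhill than the roughly thermoneutral step the forecaster expected. The climb to the saddle point comes out as a 65.6 kcal/mol barrier in electronic energy above the minimum at the reactant end of the path at ωB97M-V/def2-TZVP//B3LYP-D3(BJ)/def2-SVP in the gas phase. On that height, the blind forecast of 42.0 kcal/mol for the barrier in electronic energy above the minimum at the reactant end of the path at ωB97M-V/def2-TZVP//B3LYP-D3(BJ)/def2-SVP in the gas phase lies 23.6 kcal/mol under the calculated value.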